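`c1(n2ncnc2[n:7]cn1)N1[C@@H](COc2c3c(cccc3)ccc2)CCC1.[CH3:9][Cl:1]`

Which number is "the barrier" when one saddle point can be quoted in several ways?

Let us take it slowly, and look at the bonds N7-C9 and C9-Cl1 in the reaction as drawn: `c1(n2ncnc2[n:7]cn1)N1[C@@H](COc2c3c(cccc3)ccc2)CCC1.[CH3:9][Cl:1]>>c12[n+:7](cnc(N3CCC[C@@H]3COc3cccc4c3cccc4)n1ncn2)[CH3:9].[Cl-:1]`. N7-C9 forms and C9-Cl1 breaks. In the reactants the methyl carbon C9 is bonded to Cl1 and N7 is an uncharged ring nitrogen; in the products C9 is bonded to N7, which bears a positive charge, and Cl1 is a chloride ion.

What happens here is a halide displacement at carbon by a pyridine-type ring nitrogen.

Three questions are open. How high does this saddle point stand? In which kind of energy is that height given? And what is the zero beneath it?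

The neural network potential OrbMol v2 provided both geometries and energies. For a first figure, the measure is gas-phase electronic energy, from the separate molecules, except where stated. The step then has a barrier that comes to 29.6 kcal/mol in electronic energy above the isolated molecules. The path was traced from a single starting conformer.

Free energy is the next kind to read. In the treatment of low modes after Grimme, each vibration's entropy lies between that of a harmonic oscillator and that of a free rotor, the softer vibration standing closer to the rotor, while zero-point energy and enthalpy stay harmonic. Here the step has a barrier that comes to 41.9 kcal/mol in free energy (1 atm, 298 K, Grimme's treatment of low modes) above the separated molecules. Free energy instead of electronic energy lifts the barrier measured from the isolated molecules by 12.3 kcal/mol.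

Now the zero. Two partners offer two candidates: the molecules apart, or the two gathered into a single bound minimum. How far apart do these two zeros lie? The electronic barrier is 6.2 kcal/mol higher from the complex of the two partners than from the isolated molecules. The same saddle point then shows a barrier that comes to 35.8 kcal/mol in electronic energy above the complex of the two partners. The free-energy count shows a barrier that comes to 36.9 kcal/mol in free energy above the complex of the two partners. The potential imitates ωB97M-V in def2-TZVPD.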